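Consider the fragmentation `C[C:1](O)([OH:4])[O:2][C:3](C)(C)O>>C[C:1](O)=[O:2].C[C:3](C)(O)[OH:4]`, in which one molecule gives two. How high is the barrier above the reactant, and where between the two sides does the transition state lie? The energies are electronic energies at B3LYP-D3/TZVP in the gas phase, each side as the set optimised it, each molecule on its own: the energies and the saddle point come from the RGD1 data set, which assigned the saddle point to this reaction with a trained classifier and reports no path followed from it at a DFT level. Ours are the bond orders (Wiberg, IAO basis) and the IAO charges, at B3LYP-D3(BJ)/def2-SVP on the set's geometries.

The solution begins with the drawn structures. In the reactant `C[C:1](O)([OH:4])[O:2][C:3](C)(C)O`, O2 bridges C1 and C3, and the hydroxyl oxygen O4 sits on C1. In the products O4 is bonded to C3, and O2 is the carbonyl oxygen on C1. So C3-O4 forms, C3-O2 breaks, O4-C1 breaks, and C1-O2 rises to a double bond. O4 carries its hydrogen on both sides. The reacting atoms form a ring of four atoms at the transition state.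

The forecaster reasoned that a four-centre exchange with front-side displacement at a saturated carbon should be costly. It reasoned that the two methyl groups and the hydroxyl group on C3 could support cationic character there, which should bring the barrier down from that of an unactivated exchange. Charge separation was still expected to be expensive. The forecaster pictured C3 as remote from both oxygens, so the new contact to O4 should be long. It thought that hydroxide is a poor leaving group until it begins to bind C3, so O4-C1 should be only moderately stretched.

For the geometry, the optimised saddle point has C3-O4 at 2.49 Å and C3-O2 at 2.76 Å and O4-C1 at 1.50 Å at the transition state. On the forming contact: the forecast of 2.30 Å for C3-O4 is 0.19 Å shorter than the calculated value. For the hydroxyl bond to C1, the forecast of 1.60 Å for O4-C1 is 0.10 Å longer than the calculated value and counts as a hit. The next question is how far each bond has changed: C3-O2 stands at 89% of its change in bond order, while C3-O4 stands at 11% of its change in bond order. O4-C1 stands at 16% of its change in bond order. Over the set, the three forming and breaking bonds have made 39% of their change in bond order on average, and this is an early transition state.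

The energy question comes next. The calculation gives a barrier above the reactant that comes to 57.0 kcal/mol. The blind forecast of 50.0 kcal/mol for the barrier lies 7.0 kcal/mol under the calculated value. The two sides differ by a reaction energy of 3.8 kcal/mol. The way back has a 53.2 kcal/mol reverse barrier above the separate products.

The answer: a barrier of 57.0 kcal/mol above the reactant at B3LYP-D3/TZVP; an early transition state.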